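As drawn, the reactant `[H]/N=[C:9]1\[NH:7][CH:3]1/[CH:5]=N/[H]` is a three-membered ring made of C9, N7 and C3. C9 carries an exocyclic imine nitrogen, N7 carries a hydrogen, and C3 carries a hydrogen and an iminomethyl group whose carbon is C5. The product `[H]/N=[CH:5]/[C:9](=N)/[CH:3]=[N:7]/[H]` is an open chain in which C9, with its imine nitrogen kept, stands between C5 and C3. Setting the two drawings side by side gives the bookkeeping. The ring bond C9-N7 breaks. The bond C3-C5 breaks, and a new bond C9-C5 forms, so the iminomethyl carbon is exchanged between two neighbouring ring carbons. C3-N7 rises to a double bond. The four reacting atoms C3, C5, C9 and N7 make up a ring of four at the saddle point.

What would one anticipate from these drawings alone? The forecaster reasoned that the ring bond is the weakest of the bonds involved. It reasoned further that the stretching of this bond should leave C9 short of electrons, and that this deficiency should draw C5 over. The forecaster concluded that the ring bond should be the more advanced of the two breaking bonds at the saddle point. For the geometry, the forecaster pictured a ring bond stretched clearly beyond a normal single bond, and it expected C3-C5 to be stretched too in a bridged arrangement. On the energy, the forecaster argued that a carbon-carbon bond would have to be largely broken and the small ring distorted, so it expected a high barrier. It thought that the opening of the ring and the imine groups on C5 and C9 should bring that barrier down somewhat.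

The geometry of the saddle point comes next. The calculation gives lengths of 1.69 Å for C3-C5 and 2.44 Å for C9-N7 and 2.11 Å for C9-C5 at the transition state. On the exocyclic carbon-carbon bond: the forecast of 1.95 Å for C3-C5 was 0.26 Å too long. On the ring bond: the forecast of 2.15 Å for C9-N7 was 0.29 Å too short.

Distances alone do not say what share of its change each bond has made, and for that the bond orders are needed; charges are IAO charges and bond orders are Wiberg bond orders in the IAO basis, at B3LYP-D3(BJ)/def2-SVP on the data set's geometries. The calculation gives a C9-N7 bond order of 0.21 at the transition state and a C3-C5 bond order of 0.62. In terms of progress, C9-N7 stands at 83% of its change in bond order, and C3-C5 stands at 40% of its change in bond order. On the two breaking bonds: the blind forecast that C9-N7 would be further along than C3-C5 at the transition state holds: at the transition state, C9-N7 is further along than C3-C5. The new bond is the third to ask about, and here the calculation gives a C9-C5 bond order of 0.27 at the transition state; C9-C5 stands at 26% of its change in bond order. Set against the ring bond, C9-N7 is further along than C9-C5 at the transition state. The remaining ring bond shows a C3-N7 bond order of 1.31 at the transition state. Where does the opened ring bond leave the charge? The calculation puts N7 with a charge of -0.64 e and C9 with a charge of 0.26 e. For the position of the saddle point as a whole, on average the three forming and breaking bonds stand at 49% of their change in bond order, and the transition state is central.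

Only now do the energies enter, and their convention has to be fixed: the level is B3LYP-D3/TZVP in the gas phase and the energies are given in electronic energy, unless something else is named; a barrier is counted from the reactant as the data set optimised it on its own. Bond orders and charges are ours, at B3LYP-D3(BJ)/def2-SVP on the geometries of the RGD1 data set; the energies are that set's own, at B3LYP-D3/TZVP; the set assigned the saddle point to this reaction with a trained classifier, and it reports no path followed from it at a DFT level. The data set lists this step in the opposite direction: the side told here as the reactant is the one that it lists as the product, and the barrier told here is counted from the data set's own energies of the saddle point and of that side. What is shown, then, is one stationary point and the two minima on either side of it. For the height of the saddle point the calculation gives a 55.2 kcal/mol barrier in electronic energy at B3LYP-D3/TZVP in the gas phase (above the reactant as the data set optimised it on its own). On this height: the blind forecast of 40.0 kcal/mol for the barrier in electronic energy at B3LYP-D3/TZVP in the gas phase (above the reactant as the data set optimised it on its own) was 15.2 kcal/mol too low. For the two sides the calculation gives a reaction energy of -20.3 kcal/mol in electronic energy at B3LYP-D3/TZVP in the gas phase (between the molecules of the two sides, each as the data set optimised it on its own). For the back reaction the calculation gives a 75.6 kcal/mol reverse barrier in electronic energy at B3LYP-D3/TZVP in the gas phase (above the product as the data set optimised it on its own).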